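Exam question: trace the step `COC(C[C:6]#[CH:4])OC.C1CO[BH:9]O1>>COC(C[C:6](=[CH2:4])[B:9]1OCCO1)OC` along its path, from the reactant end to the product end, and state its barrier.

C6-B9 forms, C4-H9 forms and B9-H9 breaks: two bonds are made and one is broken. In `[CH:4]#[C:6]CC(OC)OC`, C4 and C6 are the two carbons of the triple bond. C4 is the terminal carbon and carries one hydrogen of its own, while C6 carries the methylene group that leads to the carbon with the two methoxy groups. In `[BH:9]1OCCO1`, B9 is bonded to H9 and to the two oxygens of its ring. In `[CH2:4]=[C:6](CC(OC)OC)[B:9]1OCCO1`, B9 is bonded to C6, the inner carbon of the former triple bond, and the former H9 is bonded to C4, which has become a methylene end. C6 and C4 are drawn with a double bond on that side of the arrow. B9 and H9 both come from the one borane molecule, so the atoms that take part are C6, C4, B9 and H9. The ring around B9 and the chain on C6 keep all their drawn bonds.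

As drawn, from left to right, this step is a hydroboration of an alkyne by a free monomeric borane, boron and hydrogen adding to one side over four centres.

Unless something else is named, barriers are counted from the complex of the two partners and given in electronic energy, in the gas phase, at B3LYP-D3(BJ)/def2-SVP. Bond orders are Wiberg bond orders in the IAO basis. The path runs in one stage.

The atoms to watch are C6 and B9 on one side, C4 and H9 on the other, and the pair B9 and H9 between them: once 23% of the stretch of the path in which the bonds change lies behind, the electronic energy at B3LYP-D3(BJ)/def2-SVP in the gas phase has come to 25.7 kcal/mol above the complex of the two partners; C6-B9 measures 2.18 Å (bond order 0.21), C4-H9 measures 2.21 Å (0.01), B9-H9 measures 1.21 Å (0.89).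

Where does the transition state lie? 55% of the stretch of the path in which the bonds change lies before the transition state.

How high does it stand? The calculation gives a 36.4 kcal/mol barrier at B3LYP-D3(BJ)/def2-SVP in the gas phase, in electronic energy, above the complex of the two partners, beside a 37.9 kcal/mol barrier at ωB97M-V/def2-TZVP//B3LYP-D3(BJ)/def2-SVP in the gas phase, in electronic energy, above the complex of the two partners.

Which of the two new bonds, C6-B9 or C4-H9, has come further at that saddle point? At the transition state, C6-B9 is further along than C4-H9.

How far have the bond changes come there on average? Judged by how far the bond changes have come at the transition state, 36% on average (under 40% early, over 60% late), the transition state is early; the per cent of the stretch says where it lies on the way, which is another measure.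

How do C4-H9 and B9-H9 stand beyond the saddle point? Once 74% of the stretch of the path in which the bonds change lies behind, the electronic energy at B3LYP-D3(BJ)/def2-SVP in the gas phase has come to 21.6 kcal/mol above the complex of the two partners; C6-B9 measures 1.56 Å (bond order 0.79), C4-H9 measures 1.19 Å (0.66), B9-H9 measures 1.50 Å (0.23).

The path goes on beyond the point at 74% of that stretch: the energy there is still 66.1 kcal/mol above the minimum at the product end of the path. The whole step comes to a -44.5 kcal/mol reaction energy at B3LYP-D3(BJ)/def2-SVP in the gas phase, in electronic energy, between the minima at the two ends of the path.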